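Which groups sit on the reacting atoms, as drawn? The step reads `[CH:4]#[N+:7][O-:6].COC[C:3](C(F)F)=[O:8]>>COC[C@@:3]1(C(F)F)[O:6][N:7]=[CH:4][O:8]1`. As drawn, from left to right, this step is a 1,3-dipolar cycloaddition of a nitrile oxide to a carbonyl group.

What does the nitrile oxide bring? Its carbon, C4, carries one hydrogen and no other substituent, and a triple bond joins it to N7. N7 bears a formal positive charge, and O6, bonded to N7, bears a formal negative charge. The chain of C4, N7 and O6 therefore has C4 at one end and O6 at the other.

And the carbonyl partner? The molecule `COC[C:3](=[O:8])C(F)F` is a ketone. Its carbonyl carbon, C3, has a double bond to O8 and bears no hydrogen. C3 carries two groups: a difluoromethyl group and a methoxymethyl group. Both fluorine atoms stand on the carbon attached to C3, and the methoxy oxygen is joined to the methylene carbon attached to C3.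

Which bonds change? Two bonds form, each joining an end of the chain to an atom of the carbonyl group. C4-O8 is a new bond from the carbon of the nitrile oxide to the carbonyl oxygen. O6-C3 is a new bond from the oxygen of the nitrile oxide to the carbonyl carbon. O8-C3 drops to a single bond, and C4-N7 drops to a double bond.

What is new in the product? The molecule `COC[C@:3]1(C(F)F)[O:8][CH:4]=[N:7][O:6]1` holds a five-membered ring of C3, O6, N7, C4 and O8 and carries no formal charge. C3 now bears two ring oxygens beside its two original groups, and it is drawn as a stereocentre.

Geometries from B3LYP-D3(BJ)/def2-SVP; on them electronic energies in the gas phase, barriers from the separated molecules. Between M06-2X/def2-TZVP and ωB97M-V/def2-TZVP this step's barrier moves by -2.5 kcal/mol: from 15.3 kcal/mol to 12.8 kcal/mol. Eight of ten of the 47 steps of its class computed alike show a move between -3.7 kcal/mol and -2.6 kcal/mol, with a median of -3.3 kcal/mol: this step lies over the upper end of that span. A next step of this class computed alike: its barrier at M06-2X/def2-TZVP plus the class's median, give or take 0.7 kcal/mol, is what to expect at ωB97M-V/def2-TZVP: it held in eight of ten or more of these steps. For this step the sum did not come within the allowance: 12.0 kcal/mol, 0.8 kcal/mol from its barrier at ωB97M-V/def2-TZVP; taken as it is, the barrier at M06-2X/def2-TZVP misses that at ωB97M-V/def2-TZVP by 2.5 kcal/mol; this step is itself among the 47 steps counted.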